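`Cl/[CH:6]=[CH:4]\[CH:7]=[CH2:2].N#C[C:8]#[C:3]C#N`

Six atoms, C2, C7, C4, C6, C3 and C8, make up the ring in which the bonds change in `Cl/[CH:6]=[CH:4]\[CH:7]=[CH2:2].N#C[C:8]#[C:3]C#N>>N#C[C:8]1=[C:3](C#N)[C@@H:6](Cl)[CH:4]=[CH:7][CH2:2]1`. One reactant is a diene, an open chain of four carbon atoms with double bonds at C2-C7 and C4-C6, joined through the single bond C7-C4. Its end carbon C2 is a methylene end, and C6, at the opposite end, bears a chlorine atom. The other reactant is the alkyne dicyanoacetylene, whose triple bond C8-C3 carries one cyano group on each carbon. C2-C8 forms between the methylene end and one alkyne carbon, and in the same step C6-C3 forms between the chlorine-bearing end and the other alkyne carbon. Within the diene chain, C2-C7 drops to a single bond, C4-C6 drops to a single bond, and C7-C4 rises to a double bond. The triple bond C8-C3 becomes a double bond. The product holds a new ring of six carbon atoms, in which C2 is a methylene group, C6 is a stereocentre with chlorine and one hydrogen, and C8 and C3 each bear a cyano group. The numbers of 36 reactions of our own computing, each, as drawn, a Diels-Alder reaction with an alkyne as the dienophile, stand together on a card (a summary in numbers, counted over reactions of one class) of this reaction's class; all of them pair cyanoacetylene or dicyanoacetylene with a cyclopentadiene or a furan that bears one group, or with a 1,3-butadiene that bears one or two groups; in all they have 10 to 11 non-hydrogen atoms. At ωB97M-V/def2-TZVP//B3LYP-D3(BJ)/def2-SVP in the gas phase, all energies are electronic; a barrier counts from the separated molecules. From 15.7 kcal/mol to 22.2 kcal/mol run the middle eight tenths of the card's barriers; the median of all is 17.5 kcal/mol. On its own members, one left out at a time, the card's estimate errs by 2.0 kcal/mol on the mean and stays within two kcal/mol for 64% of them. Estimated from the other members alone, this reaction's barrier is 17.4 kcal/mol. This reaction's calculated barrier is 22.2 kcal/mol. This barrier lies at the upper edge of the span in which eight of ten of the card's barriers lie, within 0.1 kcal/mol of that end. At 4.8 kcal/mol too low, the estimate's miss is larger than the card's mean error of 2.0 kcal/mol. Of the two forming bonds the card counts, in each reaction, the shorter and the longer; at the saddle point, for the shorter forming bond (C2-C8 here) eight of ten of the card's reactions have 1.97 Å to 2.21 Å, the card estimates 2.07 Å, and the calculation gives 2.22 Å; for the longer forming bond (C6-C3 here) eight of ten of the card's reactions have 2.37 Å to 2.76 Å, the card estimates 2.52 Å, and the calculation gives 2.37 Å.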